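In `C[B:3](C)[C@H:6]1[CH:5]=[CH:9][CH:7]=[C:8]1c1cccc(Cl)c1>>C[B:3](C)[C@@H:5]1[CH:6]=[C:8](c2cccc(Cl)c2)[CH:7]=[CH:9]1`, B3-C5 forms and B3-C6 breaks: one bond to boron is made and one is lost. B3 carries two methyl groups, and these stay on it throughout, so boron has three bonds on either side of the reaction. The carbon it leaves and the carbon it reaches are neighbours: C5 and C6 are directly joined in the reactant and in the product alike. The skeleton is a five-membered carbon ring with two double bonds, and in both structures one ring carbon is saturated, the one that bears boron. In the reactant that carbon is C6, which also carries a hydrogen; in the product it is C5, again with a hydrogen. The saturated position thus moves round the ring by one atom, and the double bonds must be redrawn. C6 gives up boron, and C6-C8 rises to a double bond. C5 takes up boron, and C5-C9 drops to a single bond. C7-C8, the other double bond of the reactant, drops to a single bond, and C9-C7, which joins the two double bonds of the reactant, rises to a double bond. Four of the five ring bonds therefore change their order, and the fifth, between C5 and C6, stays single as drawn. The meta-chlorophenyl group stays on C8 all along. In the reactant C8 is a direct neighbour of the boron-bearing carbon; in the product C6 lies between C8 and the boron-bearing carbon. C8 has no hydrogen on either side, while C5, C6, C7 and C9 each keep one. The boron-bearing carbon is a stereocentre in both structures. No atom enters or leaves, so reactant and product are isomers. How high is the saddle point between these two isomers?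

No structure was relaxed in a solvent: each number there rests on single points at the gas-phase geometries and is set against the gas phase; energies are electronic, at B3LYP-D3(BJ)/def2-SVP, the barrier counted from the minimum at the reactant end of the path; 0.5 kcal/mol or less counts as about the same. For this shift the calculation finds a barrier of 4.9 kcal/mol in the gas phase. In acetonitrile the conductor-like model raises the barrier by 0.2 kcal/mol and SMD raises it by 0.3 kcal/mol: both count as about the same as in the gas phase. In toluene the conductor-like model raises the barrier by 0.1 kcal/mol and SMD leaves it unchanged to the tenth of a kcal/mol: both count as about the same as in the gas phase. Between the two solvents in the conductor-like model the barrier differs by 0.1 kcal/mol, which counts as about the same. The charges are IAO charges. The labelled atoms are boron B3 and the ring carbons C5, C6, C7, C8 and C9: B3-C5 forms, B3-C6 breaks, C6-C8 and C9-C7 rise to double bonds, and C5-C9 and C7-C8 drop to single bonds. At the transition state the labelled atoms bear about as much charge, signs aside, as at the reactant end of the path. Of every 100 steps computed alike whose labelled atoms bear about as much charge, signs aside, at the transition state, acetonitrile in the conductor-like model lowers the barrier in 46, leaves it about the same in 36 and raises it in 18: this step is one of the 36 with about the same barrier; in SMD acetonitrile leaves this step's barrier about the same.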